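Look at what sits on the ring atoms in `C[N:6]1[C:5](=[O:8])[C:3](=O)[CH:4]=[C:9]1c1ccc(C(=O)C(F)(F)F)cc1>>C/[N:6]=[C:9](\c1ccc(C(=O)C(F)(F)F)cc1)[CH:4]=[C:3]=O.[C-:5]#[O+:8]`. N6 bears a methyl group and is bonded to both C5 and C9. C5 is a carbonyl carbon, double-bonded to O8, and its neighbours in the ring are N6 and C3. C3 is a second carbonyl carbon with an oxygen of its own, and it stands between C5 and C4. C4 carries a single hydrogen and is double-bonded to C9. C9 bears a benzene ring, and at the para position of that benzene ring stands a trifluoroacetyl group, a ketone carbonyl with a trifluoromethyl group on it.

As drawn, from left to right, this step is a loss of carbon monoxide from a pyrrole-2,3-dione to an imidoylketene.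

The starting molecule, `C[N:6]1[C:5](=[O:8])[C:3](=O)[CH:4]=[C:9]1c1ccc(C(=O)C(F)(F)F)cc1`, is a five-membered ring of one nitrogen and four carbons, with its two carbonyl groups side by side. Two bonds break: N6-C5, which ties the ring nitrogen to the carbonyl carbon C5, and C5-C3, which joins the two carbonyl carbons. Both of these bonds end at C5. C5 leaves with O8 as carbon monoxide, `[C-:5]#[O+:8]`, where C5-O8 is drawn as a triple bond, with a minus charge on C5 and a plus charge on O8.

The ring is gone, and what remains is the open chain `C/[N:6]=[C:9](/[CH:4]=[C:3]=O)c1ccc(C(=O)C(F)(F)F)cc1`. Read along it from the nitrogen. N6 still bears its methyl group, and N6-C9 rises to a double bond. C9 keeps the benzene ring with its trifluoroacetyl group. C4-C9 drops to a single bond. C3-C4 rises to a double bond. C4 keeps its hydrogen, and C3 keeps its oxygen, now as the ketene end of the chain, double-bonded on both sides. Every pair of atoms bonded in the chain was already bonded in the ring. The trifluoroacetyl group looks the same on both sides of the arrow, and none of its bonds is among those that change.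

How far a bond has come means the share that it has made of its change in Wiberg bond order between the path's two ends; energies are electronic, at B3LYP-D3(BJ)/def2-SVP, in the gas phase, counted from the minimum at the reactant end of the path.

44.8 kcal/mol up to the saddle point, +37.1 kcal/mol from end to end of the path.

The saddle point has N6-C5 at 2.09 Å (bond order 0.32) and C5-C3 at 2.27 Å (bond order 0.24).

At the saddle point the two breaking bonds have come 73% of their way on the mean; its class, 49 steps computed alike, has a median of 75%, with eight of ten from 71% to 78%: this step lies inside that span.

Halved at the median of their reaction energies, +39.7 kcal/mol, these steps show a median of 73% at the saddle points of the less uphill half and of 75% in the other half: in this class the bonds have come less far at the saddle points of the less uphill steps; this step is of the less uphill half.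

Three classes computed alike, in the order of their median reaction energies, each with that median and with the median of how far the bonds have come at its saddle points: 118 steps of the kind a 1,3-dipolar cycloaddition of a nitrile oxide to an alkyne: -76.2 kcal/mol, 18%; 142 steps of the kind a loss of carbon dioxide from a beta-lactone ([2+2] cycloreversion to an alkene): -14.7 kcal/mol, 59%; this step's own class, 49 steps: +39.7 kcal/mol, 75%.

Within 4 points of the median of this step's class: there lie eight of ten or more of its steps, and so much a next step of the class has to allow for; less far the less uphill that next step is. On the same geometries the more reliable ωB97M-V/def2-TZVP gives this step a reaction energy of +27.9 kcal/mol. At ωB97M-V/def2-TZVP the median reaction energy for this step's class would be about +31 kcal/mol in place of +39.7 kcal/mol.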